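Here is the forecaster's first thought on seeing the structures: a diazo carbon with two such groups on it should make a rather electrophilic dipole. Let us put the step on the board, labels and all: `COC(=O)[C:1](S(C)(=O)=O)=[N+:8]=[N-:4].C1[CH:2]=[CH:6]1>>COC(=O)[C@@:1]1(S(C)(=O)=O)[N:8]=[N:4][C@@H:6]2C[C@H:2]12`. The step drawn here, read from left to right, is a 1,3-dipolar cycloaddition of a diazo compound to an alkene. Partner A is `COC(=O)[C:1](=[N+:8]=[N-:4])S(C)(=O)=O`, which bears C1, N4 and N8, and partner B is `[CH:6]1=[CH:2]C1`, which bears C2 and C6.

We read the drawing slowly. In partner A, C1 carries an ester group and a methylsulfonyl group and stands doubly bonded to N8, and N8 is bonded in turn to the terminal nitrogen N4. Partner B is a three-membered ring with its double bond between C2 and C6. On the right of the arrow, C1-C2 and N4-C6 are the new bonds, and a ring of five atoms closes onto the three-membered ring. C1-N8 drops to a single bond, and so does C2-C6.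

Let us follow the forecaster from there, before any number is on the board. The forecaster reasoned that the ester and the methylsulfonyl group pulled electron density away from the dipole. Those groups should lower its unoccupied orbitals, and the filled alkene orbital should then interact with the empty dipole orbital. The forecaster judged that the terminal nitrogen carried the largest weight in that empty orbital. The forecaster expected N4-C6 to be the shorter forming bond at the transition state, and it expected C1-C2 to be still long.

We turn to the other partner, with the forecaster. The forecaster thought the small ring an excellent dipolarophile. The forecaster mistakenly reasoned that C2 and C6 were already bent out of planarity, when in partner B they are angle-strained but planar, and it reasoned from that premise that the pyramidalization they needed would cost little. The forecaster expected a strongly exothermic step, and it expected an electron-poor dipole to pair well with this alkene. These effects should make the barrier low. The transition state should then lie early on the path, with long forming bonds.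

Now the calculation, taken one item at a time. Energies are given in electronic energy at ωB97M-V/def2-TZVP//B3LYP-D3(BJ)/def2-SVP in the gas phase and a barrier is counted from the separated molecules, unless something else is named. Start with the two ends of the path, where the calculation has a -58.2 kcal/mol reaction energy in electronic energy between the separate, relaxed molecules of the two sides at ωB97M-V/def2-TZVP//B3LYP-D3(BJ)/def2-SVP in the gas phase. Then the climb between those two ends. Level after level on the same structures (the saddle point and the minima on both sides, from B3LYP-D3(BJ)/def2-SVP), the barrier in electronic energy above the separated molecules in the gas phase reads 6.4 kcal/mol at B3LYP-D3(BJ)/def2-SVP, 11.0 kcal/mol at B3LYP-D3(BJ)/def2-TZVP, 11.0 kcal/mol at M06-2X/6-311+G(d,p), 11.9 kcal/mol at ωB97X-D/6-311+G(d,p) and 12.8 kcal/mol at ωB97M-V/def2-TZVP. The blind forecast of 11.0 kcal/mol for the barrier in electronic energy above the separated molecules at ωB97M-V/def2-TZVP//B3LYP-D3(BJ)/def2-SVP in the gas phase turned out 1.8 kcal/mol too low, which counts as a hit.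

We move to the saddle point itself, which has a single imaginary frequency of 452i cm-1. Along the path the bonds change in one stage. There the reacting atoms form a ring of five atoms, and the carbonyl group on C1 is s-trans, with its oxygen on the side of its bond to C1 away from the double bond C1-N8.

Take the forming bond at C1: the optimised structure has C1-C2 at 2.30 Å at the transition state. The forecast of 2.50 Å for C1-C2 turned out 0.20 Å too long. Across the ring, at the terminal nitrogen, the same structure has N4-C6 at 2.27 Å. The forecast of 2.12 Å for N4-C6 turned out 0.15 Å too short, which counts as a hit. For scale, the path ends with C1-C2 at 1.51 Å at the product end of the path and N4-C6 at 1.45 Å. We ask how the imaginary mode divides its motion. Of the stretching of the two forming bonds in the imaginary mode, C1-C2 makes up 53%, and of the stretching of the two forming bonds in the imaginary mode, N4-C6 makes up 47%.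

Now we leave the lengths. Bond orders are Wiberg bond orders in the IAO basis and charges are IAO charges, at B3LYP-D3(BJ)/def2-SVP. At the saddle point, the bond order of C1-C2 at the transition state, 0.28, and that of N4-C6, 0.28, are about the same. Beside them stand a bond order of 1.24 for C1-N8 at the transition state, a bond order of 1.61 for C2-C6 and a bond order of 2.32 for N8-N4. Progress along the path comes next: C1-C2 stands at 28% of its change in bond order, and N4-C6 stands at 26% of its change in bond order. On average the two forming bonds stand at 27% of their change in bond order. That brings us to the look of the transition state. The blind forecast that the transition state would be early holds: this is an early transition state.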